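`C[C:7](C)=[S+:8][O-:6].FC(F)(F)c1ccc([C:4]#[CH:9])cc1>>C[C:7]1(C)[S:8][O:6][C:4](c2ccc(C(F)(F)F)cc2)=[CH:9]1`

`C[C:7](C)=[S+:8][O-:6].C[C:4]#[CH:9]>>C[C:7]1(C)[S:8][O:6][C:4](C)=[CH:9]1`

As drawn, from left to right, either reaction is a 1,3-dipolar cycloaddition of a sulfine (a thiocarbonyl oxide) to an alkyne.

One change separates the two drawings: the group on C4 of the alkyne is a para-substituted aryl ring in the 4-(trifluoromethyl)phenyl member and a plain methyl group in the methyl member. Everything else is shared. The sulfine is the same molecule in each: C7 carries two methyl groups and a double bond to S8, and S8 carries O6, with a positive charge drawn on S8 and a negative charge on O6. The alkyne is terminal: C9 carries a hydrogen, C4 carries the group that varies, and a triple bond joins the two. Two bonds form, C7-C9 and O6-C4, each joining one end of the sulfine unit to one alkyne carbon. No bond breaks as drawn. C7-S8 drops to a single bond, and C9-C4 goes from triple to double. The changed group stands directly on C4, an atom that takes on a new bond. In the 4-(trifluoromethyl)phenyl member, the trifluoromethyl group itself is at the para position of the aryl ring. Each product is a five-membered ring of C7, S8, O6, C4 and C9, neutral as drawn, with two methyl groups on C7 and the member's own group on C4.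

The two barriers have one kind of zero: the separated molecules; each structure is the one optimised in the gas phase, and the solvent model is laid on it by a single point; the barriers are told in electronic energy, all of them at B3LYP-D3(BJ)/def2-SVP; which barrier is the lower is said only for gaps over 1.0 kcal/mol. The barriers in the gas phase are 12.8 kcal/mol for the 4-(trifluoromethyl)phenyl member and 14.2 kcal/mol for the methyl member; between the two lies a gap of 1.4 kcal/mol, the 4-(trifluoromethyl)phenyl member being the lower. For the 4-(trifluoromethyl)phenyl member the barrier in a conductor-like polarizable continuum model of acetonitrile is 14.6 kcal/mol, for the methyl member it is 17.6 kcal/mol; between the two lies a gap of 3.0 kcal/mol, the 4-(trifluoromethyl)phenyl member being the lower. The 4-(trifluoromethyl)phenyl member's barrier moves by +1.8 kcal/mol from the gas phase to the conductor-like model of acetonitrile, the methyl member's by +3.4 kcal/mol: the gap (the methyl member's barrier less the 4-(trifluoromethyl)phenyl member's) goes from +1.4 kcal/mol to +3.0 kcal/mol and so moves by 1.6 kcal/mol. Among 562 counted pairs that 457 reactions of the class form, a single barrier moves by a median of 3.0 kcal/mol, the gap of a pair by a median of 0.4 kcal/mol, signs left aside; eight of ten gaps keep within 1.0 kcal/mol; 276 of the pairs have a gap that is called in the gas phase: in the conductor-like model of acetonitrile the order is kept in 221 of these, turned round in 1 and too close to call in 54; this pair is among those counted. Turning to a further pair of the class, the gap in the conductor-like model of acetonitrile is estimated as the gap in the gas phase, plus or minus 1.0 kcal/mol in eight cases of ten; a single barrier is another matter: its median move, 3.0 kcal/mol, is at least twice the gap's, 0.4 kcal/mol; the 1.0 kcal/mol comes from the spread of the gaps' moves and holds nothing of the error of the continuum model. With 1.6 kcal/mol, the move of this pair's gap lies beyond the 1.0 kcal/mol that eight of ten keep; the order of the two holds, with the 4-(trifluoromethyl)phenyl member the lower in the gas phase as in the conductor-like model of acetonitrile.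

How often such an estimate holds was counted on some computed cases of the class; for further cases it may hold less often.

Oxidised sulfur needs a larger basis than def2-SVP. With the geometries unchanged, a better level, ωB97M-V/def2-TZVP, gives gas-phase barriers of 23.3 kcal/mol for the 4-(trifluoromethyl)phenyl member and 23.6 kcal/mol for the methyl member. By those values the two barriers are too close to rank.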